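`CC(C)(C)[S:7][O:4][CH2:6][C:3]#[C:9]c1ccco1`

How high is the barrier of this step, and how much does that number depend on the level of theory?

Let us start with the bonds: C9-S7 has to form and C6-O4 has to break, in the reaction `CC(C)(C)[S:7][O:4][CH2:6][C:3]#[C:9]c1ccco1>>CC(C)(C)[S@@:7](=[O:4])[C:9](c1ccco1)=[C:3]=[CH2:6]`. Read the left side atom by atom. S7 carries the tert-butyl group and is bonded to O4, O4 is bonded to the methylene carbon C6, C6 is bonded to C3, and C3 is joined by a triple bond to C9, which bears the furan ring. On the right side, S7 is bonded to C9 and O4 has lost its link to C6. O4-S7 rises to a double bond and C3-C6 rises to a double bond, while C9-C3, triple on the left, is drawn double on the right. C6 is now the terminal carbon of an allene whose other end, C9, holds both the sulfur and the furan ring. As drawn, from left to right, this step is a [2,3]-sigmatropic rearrangement of a propargylic sulfenate to an allenyl sulfoxide. At the saddle point, the reacting atoms S7, O4, C6, C3 and C9 form a ring of five atoms.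

The saddle point and the minima on both sides were optimised at B3LYP-D3(BJ)/def2-SVP, and each other level is a single point on those structures. That leaves three questions. How high is the saddle point above the reactant minimum? What does the reaction energy come to? And how far do these numbers differ from one level to another?

Unless something else is named, an energy here is an electronic energy at B3LYP-D3(BJ)/def2-SVP in the gas phase and a barrier is counted from the minimum at the reactant end of the path. Starting with the level of the optimisation, the calculation gives a barrier of 19.9 kcal/mol at B3LYP-D3(BJ)/def2-SVP in the gas phase, in electronic energy, above the minimum at the reactant end of the path. The step also comes with a 4.8 kcal/mol reaction energy at B3LYP-D3(BJ)/def2-SVP in the gas phase, in electronic energy, between the minima at the two ends of the path.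

Now take the dispersion term away from the same functional and basis set. On those same geometries the result is a barrier of 24.9 kcal/mol at B3LYP/def2-SVP//B3LYP-D3(BJ)/def2-SVP in the gas phase, in electronic energy, above the minimum at the reactant end of the path. Its counterpart for the two ends is a 9.3 kcal/mol reaction energy at B3LYP/def2-SVP//B3LYP-D3(BJ)/def2-SVP in the gas phase, in electronic energy, between the minima at the two ends of the path. At B3LYP-D3(BJ)/def2-SVP, in electronic energy, the D3(BJ) dispersion term lowers the barrier, counted from the minimum at the reactant end of the path, by 5.0 kcal/mol.

The last single point uses another functional and another basis set in one step. Here the saddle point stands at a barrier of 24.6 kcal/mol at M06-2X/6-311+G(d,p)//B3LYP-D3(BJ)/def2-SVP in the gas phase, in electronic energy, above the minimum at the reactant end of the path. For the two ends, this calculation has a 6.3 kcal/mol reaction energy at M06-2X/6-311+G(d,p)//B3LYP-D3(BJ)/def2-SVP in the gas phase, in electronic energy, between the minima at the two ends of the path. With B3LYP-D3(BJ)/def2-SVP as the reference, M06-2X/6-311+G(d,p)//B3LYP-D3(BJ)/def2-SVP gives a barrier, counted from the minimum at the reactant end of the path, that is 4.7 kcal/mol higher, in electronic energy in the gas phase. Outside that comparison, ωB97M-V/def2-TZVP, which benchmarks usually find more accurate, gives this step a reaction energy of -3.2 kcal/mol on the same geometries. In electronic energy the path therefore ends below its start, not above.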